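The ring of atoms in which the bonds change has five members at the saddle point of `C/[N:6]=[N+:2](/C)[O-:3].[CH:9]#[CH:8]>>C[N:6]1[N:2](C)[O:3][CH:8]=[CH:9]1`: N6, N2 and O3 come from one partner, C8 and C9 from the other. The first partner, `C/[N:6]=[N+:2](/C)[O-:3]`, is a chain of three heteroatoms. N6 carries a methyl group and a double bond to N2. N2 carries the second methyl group, a formal positive charge and a single bond to O3, and O3 carries a formal negative charge and has N2 as its one neighbour. The second partner, `[CH:9]#[CH:8]`, is acetylene: two carbons, C8 and C9, joined by a triple bond, each bearing one hydrogen. The chain ends in N6 and O3, and these two end atoms are the ones with a bond to gain. The triple bond offers two carbons, so each end of the chain can take one of them. The labels of the product `C[N:6]1[N:2](C)[O:3][CH:8]=[CH:9]1` say which goes where: N6 meets C9 and O3 meets C8. Two bonds form in this one step, N6-C9 and O3-C8. In the same step N6-N2 drops to a single bond and C9-C8 drops to a double bond. Walking round the product gives N6, N2, O3, C8, C9 and back to N6, a five-membered ring of two nitrogens, one oxygen and two carbons. The formal charges of the first partner are gone from the drawing of the product. N6 now has three neighbours, its methyl carbon, N2 and C9, and N2 has three as well, its methyl carbon, N6 and O3. O3 has two neighbours, N2 and C8. The double bond of the ring lies between C8 and C9, and each of these carbons keeps its hydrogen. Both methyl groups stay where they were, on N6 and N2.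

Energies are electronic, at B3LYP-D3(BJ)/def2-SVP; the barrier is counted from the complex of the two partners; each number in a solvent rests on single points at the gas-phase geometries and is set against the gas phase; 0.5 kcal/mol or less counts as about the same. The calculation finds for this addition a barrier of 27.4 kcal/mol in the gas phase. The conductor-like model raises the barrier by 1.7 kcal/mol in acetonitrile and raises it by 1.0 kcal/mol in toluene. SMD raises the barrier by 1.1 kcal/mol in acetonitrile and raises it by 0.3 kcal/mol in toluene: the second counts as about the same as in the gas phase. For toluene SMD leaves the barrier 0.7 kcal/mol below the conductor-like model's, the larger of the two gaps between the models. Charges are IAO charges. The labelled atoms are the nitrogens N6 and N2, the oxygen O3 and the carbons C8 and C9 as drawn; N6-C9 and O3-C8 form at them, N6-N2 drops to a single bond and C9-C8 drops to a double bond. Signs aside, the labelled atoms bear 0.33 e less charge at the transition state than at the reactant end of the path. Of every 100 steps computed alike whose labelled atoms bear over 0.10 e less charge, signs aside, at the transition state, acetonitrile in the conductor-like model lowers the barrier in 31, leaves it about the same in 36 and raises it in 33: this step is one of the 33 with the higher barrier; in SMD acetonitrile raises this step's barrier.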